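`[CoH:6]<-1(<-[P:2](C)(C)C)(<-[C-:1]#[O+])(<-[C-]#[O+])<-[CH:4](c2ccsc2CN[C@@H]2C[C@H]3C[C@@H]([C@H]2C)C3(C)C)=[CH2:3]1`

A: The organic partner is a thiophene with a vinyl group on one ring carbon, and its alkene, C4-C3, is held side-on by Co6. The neighbouring ring carbon carries an aminomethyl arm that ends in a bridged bicyclic cage with a gem-dimethyl bridge.

B: Let us see the step.

A: Here it is: `[CoH:6]<-1(<-[P:2](C)(C)C)(<-[C-:1]#[O+])(<-[C-]#[O+])<-[CH:4](c2ccsc2CN[C@@H]2C[C@H]3C[C@@H]([C@H]2C)C3(C)C)=[CH2:3]1>>[Co:6]([C@H:4](c1c(CN[C@@H]2C[C@@H]3C(C)([C@@H](C3)[C@H]2C)C)scc1)[CH3:3])(<-[C-:1]#[O+])(<-[C-]#[O+])<-[P:2](C)(C)C`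

B: In kind, the step is an insertion of an alkene into a cobalt-hydrogen bond that gives the branched alkyl.

A: What else sits on the metal?

B: In the starting complex Co6 carries trimethylphosphine and two carbon monoxide ligands. C1 belongs to one of the carbonyls and P2 to the phosphine, while H6 sits directly on Co6.

A: Which atoms move?

B: C3-H6 forms while Co6-H6 and Co6-C3 turn into an agostic contact.

A: Now the open questions. Does the alkene begin lined up with the hydride?

B: The alkene starts turned across the bond from Co6 to H6 and must line up on the way.

A: Does the phosphine change its place around the metal?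

B: At the start P2 stands opposite H6 on Co6, and at the end it still stands opposite H6.

A: What becomes of H6 once it reaches carbon?

B: At the end H6 and C3 are held by Co6 in an agostic contact, which the drawing does not show.

A: Which spin state do we take?

B: All three points were calculated with paired spins, as a singlet.

A: Then let us go through the three points.

B: Both geometries and energies rest on a neural network potential, OrbMol v2; OrbMol v2 was fitted to ωB97M-V/def2-TZVPD, and a small network taught at this level on similar steps corrected energies and geometries alike.

A: What does the new bond do?

B: C3-H6 runs from 1.68 Å at the top to 1.21 Å at the finish.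

A: And the contacts to the metal?

B: Co6-H6 is 1.49 Å at the top, against 1.46 Å at the outset and 1.65 Å at the finish. Co6-C3 comes to 2.11 Å at the top, against 2.06 Å at the outset and 2.13 Å at the finish. Co6-C4 is 2.10 Å at the top and 1.99 Å at the finish.

A: What is the shape of the triangle at the saddle?

B: At the top the angle Co6-H6-C3 comes to 83°.

A: And the alkene carbons?

B: At the outset C4-C3 is 1.40 Å, at the top 1.40 Å, at the finish 1.48 Å.

A: What do the other ligands do?

B: Co6-P2 runs from 2.22 Å at the outset to 2.17 Å at the top and to 2.13 Å at the finish. At the outset Co6-C1 is 1.77 Å, at the top 1.77 Å, at the finish 1.82 Å.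

A: What about the energies?

B: Gas-phase electronic energy is meant, measured from the first minimum. The path crosses a saddle point 10.1 kcal/mol above the start. A single initial conformer underlies the barrier. Counted from the start, the final form is 5.7 kcal/mol higher.

A: What remains to be said?

B: Electronic energies include no zero-point energy, while a hydrogen moves in this step. Forms with the ligands rearranged were not computed. No other reactive group of the molecule was examined. Which carbon ends on cobalt was set by the drawing and not found by the calculation.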